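The ring of atoms in which the bonds change belongs to the reaction `[N-:4]=[N+:3]=[O:1].CC(=O)[C:6]1=[CH:5]C(=O)C=CC1=O>>CC(=O)[C@:6]12C(=O)C=CC(=O)[C@H:5]1[N:4]=[N:3][O:1]2`, and at the saddle point it holds five atoms: O1, N3 and N4 from the three-atom partner, C5 and C6 from the quinone. The three-atom partner is nitrous oxide, drawn as a chain with a formal negative charge on the terminal nitrogen N4, a formal positive charge on the central nitrogen N3, and the oxygen O1 at the other end, with a double bond on each side of N3. The other partner is a six-membered ring of carbons with two ring carbonyl groups set across from each other and two carbon-carbon double bonds. One of these double bonds, C6-C5, carries an acetyl group on C6 and a hydrogen on C5; the other has a hydrogen on each of its carbons. C6 is bonded to two carbonyl carbons, that of the acetyl group and one in the ring, while C5 is bonded to one carbonyl carbon in the ring.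

The chain has two ends and the double bond has two carbons, and the drawn product shows which end goes to which carbon. O1 ends up on C6, the carbon with the acetyl group, and N4 ends up on C5, the carbon with the hydrogen. Two new bonds form, and every atom of both partners stays in the product. There C6 carries O1, C5, the acetyl carbon and a ring carbonyl carbon, and C5 carries N4, C6, a ring carbonyl carbon and its hydrogen. The nitrogens stay linked by N4-N3, drawn double on both sides of the arrow. The other ring double bond, both ring carbonyl groups and the acetyl group stand in the product as they stand in the reactant. How high is the barrier to this addition?

Energies are electronic, at B3LYP-D3(BJ)/def2-SVP; the barrier is counted from the complex of the two partners; each number in a solvent rests on single points at the gas-phase geometries and is set against the gas phase; 0.5 kcal/mol or less counts as about the same. The calculation gives a barrier of 29.6 kcal/mol in the gas phase for this step. The conductor-like model raises the barrier by 0.4 kcal/mol in acetonitrile and raises it by 0.3 kcal/mol in toluene: both count as about the same as in the gas phase. SMD lowers the barrier by 0.2 kcal/mol in acetonitrile and raises it by 0.1 kcal/mol in toluene: both count as about the same as in the gas phase. The two continuum models part most for acetonitrile: SMD gives a barrier 0.6 kcal/mol lower than the conductor-like model. By charge is meant the IAO charge. The labelled atoms are O1, N3 and N4 of the three-atom chain and C5 and C6 of the ring double bond; at them O1-C6 forms, N4-C5 forms, O1-N3 drops to a single bond and C6-C5 drops to a single bond. At the transition state the labelled atoms bear 0.28 e less charge, signs aside, than at the reactant end of the path. In every 100 steps computed alike whose labelled atoms bear over 0.10 e less charge, signs aside, at the transition state, acetonitrile in the conductor-like model lowers the barrier in 31, raises it in 33 and leaves it about the same in 36: this step belongs to the 36 with about the same barrier; in SMD acetonitrile leaves this step's barrier about the same.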